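Start at the reactant end of the path, where no bond has started to change and the two partners are the molecules drawn on the left. The step as drawn: `[CH2:9]=[S+:3][O-:1].C=CC(=O)[CH:4]=[CH2:8]>>C=CC(=O)[C@@H:4]1[CH2:9][S:3][O:1][CH2:8]1`. The step drawn here, read from left to right, is a 1,3-dipolar cycloaddition of a sulfine (a thiocarbonyl oxide) to an alkene.

Take the left-hand molecule. It is a chain of three atoms: C9, a methylene end, is double-bonded to S3, and S3 carries O1. S3 bears the formal positive charge and O1 the formal negative one. The right-hand molecule is a ketone with a carbon-carbon double bond on each side of its carbonyl group. The labelled double bond is C4-C8, where C4 is the carbon joined to the carbonyl group and C8 is a methylene end. The other double bond and the carbonyl group stand unchanged in the drawn product.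

Two bonds form: C9-C4 and O1-C8. The drawn product holds a ring of five atoms, running C4, C9, S3, O1, C8 and back to C4, and it carries no formal charges. C9-S3 drops to a single bond, and so does C4-C8.

For the numbers that come, energies are given in electronic energy at B3LYP-D3(BJ)/def2-SVP in the gas phase, unless something else is named, and a barrier is counted from the complex of the two partners. For the bonds, charges are IAO charges and bond orders are Wiberg bond orders in the IAO basis. Keep an eye on C9 and C4, and on O1 and C8, the atoms of the two new bonds. At 1% of the stretch of the path in which the bonds change the electronic energy at B3LYP-D3(BJ)/def2-SVP in the gas phase is 5.6 kcal/mol above the complex of the two partners, with C9-C4 at 2.92 Å (bond order 0.04), O1-C8 at 2.46 Å (0.08).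

How high is the barrier for this pair? The climb comes out as a barrier of 15.4 kcal/mol in electronic energy above the complex of the two partners at B3LYP-D3(BJ)/def2-SVP in the gas phase. Beside it stands a barrier of 22.4 kcal/mol in electronic energy above the complex of the two partners at ωB97M-V/def2-TZVP//B3LYP-D3(BJ)/def2-SVP in the gas phase.

Where does the transition state lie? The transition state lies at 47% of the stretch of the path in which the bonds change. How far apart are C9 and C4, and O1 and C8, at that point? At 47% of the stretch of the path in which the bonds change the electronic energy at B3LYP-D3(BJ)/def2-SVP in the gas phase is 15.4 kcal/mol above the complex of the two partners, with C9-C4 at 2.38 Å (bond order 0.31), O1-C8 at 1.97 Å (0.43). Is this transition state early or late? Judged by how far the bond changes have come, the transition state is early. This transition state is exo and s-cis: the carbonyl oxygen stands on the same side of its bond to C4 as the double bond C4-C8. The path runs in one stage.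

Now look at the same two pairs, C9-C4 and O1-C8, at the close of that stretch. At 100% of the stretch of the path in which the bonds change the electronic energy at B3LYP-D3(BJ)/def2-SVP in the gas phase is 24.9 kcal/mol below the complex of the two partners, with C9-C4 at 1.71 Å (bond order 0.91), O1-C8 at 1.46 Å (0.94). At 100% of that stretch the path is not yet at its end: the energy there lies 7.8 kcal/mol above the minimum at the product end of the path. The calculation gives a reaction energy in electronic energy between the minima at the two ends of the path at B3LYP-D3(BJ)/def2-SVP in the gas phase that comes to -32.7 kcal/mol. Oxidised sulfur needs a larger basis than def2-SVP. On the same geometries the more reliable ωB97M-V/def2-TZVP gives this step a reaction energy of -28.7 kcal/mol.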